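The forecaster thought of a single silicon atom on seeing this step: `C[Si:1](C)(C)[N:5]1CC[C@H](C=O)[C:2]1=[O:3]>>C[Si:1](C)(C)[O:3][C:2]1=[N:5]CC[C@@H]1C=O`.

The step drawn here, read from left to right, is a 1,3-shift of a silyl group from nitrogen to oxygen.

What do the structures show? On the left, the trimethylsilyl group stands on N5, a member of a five-membered ring, and C2 next to it carries the carbonyl oxygen O3. An aldehyde group sits on the ring carbon beside C2. On the right, the same silyl group stands on O3, and the five-membered ring is still there. Three methyl groups stay on silicon throughout. Si1-N5 breaks and Si1-O3 forms, while N5-C2 rises to a double bond and C2-O3 drops to a single bond. Both the nitrogen and the oxygen are bonded to C2, and silicon is the one atom that changes partners.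

How should the silyl group get across? The forecaster reasoned that silicon would accept a fifth contact. It mistakenly pictured N5 and O3 as the two apical neighbours of that silicon, though both are bonded to C2 and so cannot stand on opposite sides of the silicon. The forecaster thought that the ring would fix the geometry of the shift.

How high should the climb be? The forecaster judged that the small angle at C2 would cost energy. It reasoned that the strong new silicon-oxygen bond and the expandable silicon centre would pay back part of that cost. The forecaster concluded that one definite figure could be put on the barrier from this balance.

Where should the saddle point lie? The forecaster thought that the two forms should be close in energy. It concluded that the transition state should be central. It expected both bonds to silicon to share one length there, with Si1-N5 stretched and Si1-O3 still long by equal amounts.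

Now to the calculation, and to the shape of the path. The path has a single stage.

Heights come next: energies are given in electronic energy with zero-point energy at PBE0-D3(BJ)/def2-SVP//B3LYP-D3(BJ)/def2-SVP in the gas phase and a barrier is counted from the reactant at its lowest located minimum, unless something else is named. Between the two ends of the step the calculation places a reaction energy that comes to 8.1 kcal/mol between the reactant and the product, each at its lowest located minimum, in electronic energy with zero-point energy at PBE0-D3(BJ)/def2-SVP//B3LYP-D3(BJ)/def2-SVP in the gas phase. At this level, the two forms lie further apart in energy than the forecaster expected.

Does a surrounding medium change the climb? One solvent under two continuum models comes first. At B3LYP-D3(BJ)/def2-SVP, in electronic energy, a conductor-like polarizable continuum model of acetonitrile in place of the gas phase raises the barrier, counted from the reactant at its lowest located minimum, by 1.1 kcal/mol. At B3LYP-D3(BJ)/def2-SVP, in electronic energy, the SMD (solvation model based on density) continuum model of acetonitrile in place of the gas phase moves the barrier, counted from the reactant at its lowest located minimum, by 0.5 kcal/mol: the two values count as about the same. The other solvent, again under two models, comes next. At B3LYP-D3(BJ)/def2-SVP, in electronic energy, a conductor-like polarizable continuum model of toluene in place of the gas phase moves the barrier, counted from the reactant at its lowest located minimum, by 0.6 kcal/mol: the two values count as about the same. At B3LYP-D3(BJ)/def2-SVP, in electronic energy, the SMD (solvation model based on density) continuum model of toluene in place of the gas phase moves the barrier, counted from the reactant at its lowest located minimum, by 0.3 kcal/mol: the two values count as about the same.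

How high is the saddle point across the methods? One set of structures, the saddle point and the minima on both sides as optimised at B3LYP-D3(BJ)/def2-SVP, gives a barrier in electronic energy with zero-point energy above the reactant at its lowest located minimum in the gas phase of 28.5 kcal/mol at B3LYP-D3(BJ)/def2-SVP, 27.3 kcal/mol at B3LYP-D3(BJ)/6-31G(d), 29.1 kcal/mol at M06-2X/6-311+G(d,p), 25.3 kcal/mol at ωB97M-V/def2-TZVP and 27.0 kcal/mol at PBE0-D3(BJ)/def2-SVP. The blind forecast of 27.0 kcal/mol for the barrier in electronic energy with zero-point energy above the reactant at its lowest located minimum at PBE0-D3(BJ)/def2-SVP//B3LYP-D3(BJ)/def2-SVP in the gas phase proved exactly right, which counts as a hit.

How long are the two bonds to silicon at the saddle point? The bond that breaks is Si1-N5. The starting structure has Si1-N5 measuring 1.80 Å at the reactant end of the path, and the saddle point has Si1-N5 measuring 2.11 Å at the transition state. The forecast of 2.05 Å for Si1-N5 proved 0.06 Å too short, which counts as a hit. The bond that forms is Si1-O3. The optimised product has Si1-O3 measuring 1.73 Å at the product end of the path, and the saddle point has Si1-O3 measuring 2.04 Å at the transition state. The forecast of 2.05 Å for Si1-O3 proved 0.01 Å too long, which counts as a hit.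

For the electronic side of the saddle point, by bond order is meant the Wiberg bond order in the IAO basis, by charge the IAO charge, at B3LYP-D3(BJ)/def2-SVP. The two bonds to silicon show Si1-O3 with a bond order of 0.38 at the transition state and Si1-N5 with a bond order of 0.42. The two bonds at C2 that the shift touches show N5-C2 with a bond order of 1.53 and C2-O3 with a bond order of 1.33.

Where do the charges stand? The calculation sets Si1 with a charge of 1.20 e at the reactant end of the path beside Si1 with a charge of 1.21 e at the transition state. For the nitrogen the pair is N5 with a charge of -0.44 e at the reactant end of the path and N5 with a charge of -0.37 e at the transition state. The oxygen shows O3 with a charge of -0.50 e at the reactant end of the path and O3 with a charge of -0.53 e at the transition state.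

How far along the path does the saddle point stand? Si1-O3 has made 55% of its change in bond order, and Si1-N5 has made 46% of its change in bond order. On average the two forming and breaking bonds stand at 50% of their change in bond order, with a synchronicity of 0.91 at the transition state. The blind forecast that the transition state would be central holds: the saddle point is central.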